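`[CH:3]#[N+:9][S-:7].COC(=O)O[CH:4]=[C:6](C)C`

The bonds C3-C4 and S7-C6 have to be made and nothing has to be broken outright in `[CH:3]#[N+:9][S-:7].COC(=O)O[CH:4]=[C:6](C)C>>COC(=O)O[C@@H:4]1[CH:3]=[N:9][S:7][C:6]1(C)C`: what does each reacting atom carry, and what barrier does the calculation give this step?

As drawn, from left to right, this step is a 1,3-dipolar cycloaddition of a nitrile sulfide to an alkene.

The nitrile sulfide is a chain of three heavy atoms. C3 bears one hydrogen and is triply bonded to N9, which carries the formal positive charge, and N9 is singly bonded to S7, which carries the formal negative charge. The alkene has its double bond between C4 and C6. C4 bears one hydrogen and the oxygen of a methyl carbonate group, and C6 bears two methyl groups. In the product, C3 is bonded to C4, the carbon with the carbonate oxygen, and S7 is bonded to C6, the carbon with the two methyl groups. C4-C6 drops to a single bond, and C3-N9 is drawn as a double bond. The new ring has five members: C3, C4, C6, S7 and N9. The product carries no formal charges, and C4 is drawn there as a stereocentre.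

Every structure stays as optimised in the gas phase; a solvent model changes the energy alone; a barrier is counted from the separated molecules; the barriers told here are electronic energies, all at B3LYP-D3(BJ)/def2-SVP. The barrier of this step is 6.6 kcal/mol in the gas phase, 10.0 kcal/mol in a conductor-like polarizable continuum model of acetonitrile; that makes a shift of +3.4 kcal/mol. Taking the 570 counted steps of the class together, this change of medium moves the barrier by +2.6 kcal/mol in the median; +1.7 kcal/mol to +4.4 kcal/mol covers eight of ten steps; this step is one of the counted; it lies within that span. As for a further step of this class, add 2.6 kcal/mol to the value in the gas phase, and the result estimates that step's barrier in the conductor-like model of acetonitrile, in most cases within 1.8 kcal/mol (so far does the span reach from its median); the margin tells how well the one medium's barrier can stand in for the other's, nothing on the continuum model's accuracy; with 1.8 kcal/mol of margin on 2.6 kcal/mol, eight cases of ten share the sign of the shift, while its size runs from +1.7 kcal/mol to +4.4 kcal/mol. On the present step 6.6 kcal/mol plus 2.6 kcal/mol comes out at 9.2 kcal/mol; in the conductor-like model of acetonitrile the calculation finds 10.0 kcal/mol, and that leaves 0.8 kcal/mol, inside the margin; the barrier in the gas phase, left as it is, lies 3.4 kcal/mol from the value computed in the conductor-like model of acetonitrile.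

How often such an estimate holds was counted on some computed cases of the class; for further cases it may hold less often.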